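In `COC(=O)Oc1cc[c:5]2c(c1)[c:9]([C:8](=[O:1])[O-:3])[n:2][o:10]2>>COC(=O)Oc1cc[c:5]([O-:10])c([C:9]#[N:2])c1.[C:8](=[O:1])=[O:3]`, two bonds have to break, C8-C9 and N2-O10.

The step drawn here, read from left to right, is a Kemp decarboxylation, in which a 1,2-benzisoxazole-3-carboxylate loses carbon dioxide as the N-O bond breaks, drawn as one step.

What else do the structures show? The reactant carries the carboxylate group, C8 with O1 and O3, on C9 of a five-membered ring made of C9, N2, O10, C5 and one further ring carbon. That ring is fused to a benzene ring that also bears the methyl carbonate group. The products are carbon dioxide, built from C8, O1 and O3, and a phenolate. In the phenolate, O10 stands on C5 and holds the negative charge, and the neighbouring ring carbon bears the cyano group made of C9 and N2.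

How high is the saddle point of this step, and how far does that figure move with the kind of energy and the level of theory? What follows is electronic energy at ωB97M-V/def2-TZVP on geometries from B3LYP-D3(BJ)/ma-def2-SVP (with p functions on hydrogen) in a conductor-like polarizable continuum model of acetonitrile, with each barrier counted from the reactant at its lowest located minimum, wherever nothing else is named; the geometries were optimised in that medium too. The step faces a 28.5 kcal/mol barrier in electronic energy above the reactant at its lowest located minimum at ωB97M-V/def2-TZVP//B3LYP-D3(BJ)/ma-def2-SVP (with p functions on hydrogen) in a conductor-like polarizable continuum model of acetonitrile.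

What happens when the vibrations enter? With zero-point energy included, the step has a 25.6 kcal/mol barrier in electronic energy with zero-point energy above the reactant at its lowest located minimum at ωB97M-V/def2-TZVP//B3LYP-D3(BJ)/ma-def2-SVP (with p functions on hydrogen) in a conductor-like polarizable continuum model of acetonitrile. Enthalpy is the next kind of energy, and here the calculation has a 26.2 kcal/mol barrier in enthalpy above the reactant at its lowest located minimum at ωB97M-V/def2-TZVP//B3LYP-D3(BJ)/ma-def2-SVP (with p functions on hydrogen) in a conductor-like polarizable continuum model of acetonitrile.

And the free energy? The harmonic treatment brings a 24.8 kcal/mol barrier in free energy (harmonic, 1 atm) above the reactant at its lowest located minimum at ωB97M-V/def2-TZVP//B3LYP-D3(BJ)/ma-def2-SVP (with p functions on hydrogen) in a conductor-like polarizable continuum model of acetonitrile. The treatment of low modes after Grimme gives each vibration an entropy between that of a harmonic oscillator and that of a free rotor, nearer the rotor the softer the vibration, and keeps zero-point energy and enthalpy harmonic. With that treatment, the step has a 25.1 kcal/mol barrier in free energy (low modes after Grimme, 1 atm) above the reactant at its lowest located minimum at ωB97M-V/def2-TZVP//B3LYP-D3(BJ)/ma-def2-SVP (with p functions on hydrogen) in a conductor-like polarizable continuum model of acetonitrile.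

What does the standard state do? With the other standard state, the harmonic treatment brings a 24.8 kcal/mol barrier in free energy (harmonic, 1 M) above the reactant at its lowest located minimum at ωB97M-V/def2-TZVP//B3LYP-D3(BJ)/ma-def2-SVP (with p functions on hydrogen) in a conductor-like polarizable continuum model of acetonitrile. The treatment of low modes then gives a 25.1 kcal/mol barrier in free energy (low modes after Grimme, 1 M) above the reactant at its lowest located minimum at ωB97M-V/def2-TZVP//B3LYP-D3(BJ)/ma-def2-SVP (with p functions on hydrogen) in a conductor-like polarizable continuum model of acetonitrile.

What does the level of theory do on its own? Keeping the structures of the saddle point and of the minima on both sides as B3LYP-D3(BJ)/ma-def2-SVP (with p functions on hydrogen) gave them, the barrier in electronic energy above the reactant at its lowest located minimum in a conductor-like polarizable continuum model of acetonitrile is 20.7 kcal/mol at B3LYP-D3(BJ)/ma-def2-SVP (with p functions on hydrogen), 17.8 kcal/mol at B3LYP-D3(BJ)/def2-TZVP, 25.0 kcal/mol at PBE0-D3(BJ)/def2-TZVP and 28.5 kcal/mol at ωB97M-V/def2-TZVP.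

Where does the step lead? The step shows a -25.8 kcal/mol reaction energy in electronic energy between the minima at the two ends of the path at B3LYP-D3(BJ)/ma-def2-SVP (with p functions on hydrogen) in a conductor-like polarizable continuum model of acetonitrile. It has a -27.0 kcal/mol reaction energy in electronic energy between the minima at the two ends of the path at ωB97M-V/def2-TZVP//B3LYP-D3(BJ)/ma-def2-SVP (with p functions on hydrogen) in a conductor-like polarizable continuum model of acetonitrile.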